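`CC(C)(C)[N+:5]([B-:7](Cl)(Cl)[CH2:8][CH:6]=[CH2:1])=[CH2:4]>>CC(C)(C)[N:5]([B:7](Cl)Cl)[CH2:4][CH2:1][CH:6]=[CH2:8]`

`C[N+:5]([B-:7](Cl)(Cl)[CH2:8][CH:6]=[CH2:1])=[CH2:4]>>C[N:5]([B:7](Cl)Cl)[CH2:4][CH2:1][CH:6]=[CH2:8]`

Read from left to right, both reactions drawn here are of one class: each is a transfer of the allyl group from boron to the imine carbon within the adduct of an allylborane with an imine, over a ring of six, giving an aminoborane.

What stays the same in both reactions is the reacting core. N5 carries a formal positive charge and is double-bonded to the methylene carbon C4. B7 carries a formal negative charge, is bonded to N5, holds two chlorine atoms and bears the allyl group, joined through its methylene carbon C8, with C6 in the middle and the terminal carbon C1 at its other end. In the tert-butyl member and the methyl member alike, one new bond forms, C1-C4, and one bond breaks, C8-B7. C1-C6 drops to a single bond, C6-C8 rises to a double bond, and N5-C4 drops to a single bond. The atoms C1, C4, N5, B7, C8 and C6 make up the ring of six. The one group that is changed stands on N5: a tert-butyl group in the tert-butyl member, a methyl group in the methyl member. N5 lies between C4, which takes up the new bond, and B7, which gives one up, so the group sits next to both. Each product is a neutral aminoborane: N5 bears the changed group and B7, which still holds its two chlorine atoms, and a chain runs from C4 through C1 and C6 to a terminal methylene carbon, C8.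

Each structure is optimised at B3LYP-D3(BJ)/def2-SVP, and the harmonic frequencies are computed on it at the same level; for either member a barrier is the height above the reactant at its lowest located minimum; gaps of 1.0 kcal/mol or less are left uncalled; all barriers here come from one level, B3LYP-D3(BJ)/def2-SVP, in the gas phase; zero-point-corrected means that the zero-point energy of the harmonic vibrations is added to the electronic energy. Each member's transition state is a boat; the chair paths are not compared here.

In electronic energy the barrier is 16.1 kcal/mol for the tert-butyl member and 13.1 kcal/mol for the methyl member; the methyl member's is the lower by 3.0 kcal/mol.

The tert-butyl member's barrier stands at 16.1 kcal/mol and the methyl member's at 13.2 kcal/mol in the zero-point-corrected energy, a gap of 2.9 kcal/mol with the methyl member as the lower.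

The barriers move by 0.0 kcal/mol for the tert-butyl member and by +0.1 kcal/mol for the methyl member between electronic energy and the zero-point-corrected energy; the methyl member's barrier less the tert-butyl member's makes a gap of -3.0 kcal/mol before the change and of -2.9 kcal/mol after, a move of 0.1 kcal/mol.

Among 101 counted pairs that 97 reactions of the class form, a single barrier moves by a median of 0.3 kcal/mol, the gap of a pair by a median of 0.1 kcal/mol, signs left aside; eight of ten gaps stay within 0.2 kcal/mol; among the 71 pairs with a called gap in electronic energy the order is the same in the zero-point-corrected energy for 69, the other way round for none and too close to call for 2; this pair is among those counted.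

Turning to a further pair of the class, take the gap in electronic energy as the estimate of the gap in the zero-point-corrected energy, usually to within 0.2 kcal/mol; a single barrier is another matter: its median move, 0.3 kcal/mol, is at least twice the gap's, 0.1 kcal/mol; how true the harmonic treatment is lies outside these numbers.

This pair's gap moves by 0.1 kcal/mol, within the allowance of 0.2 kcal/mol; and the order stands: the lower barrier is the methyl member's in electronic energy and in the zero-point-corrected energy.

How often such an estimate holds was counted on some computed cases of the class; for further cases it may hold less often.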